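Let us start with what sits on the reacting atoms. On the alkene side we draw `CC[CH:9]=[C:5](C)C`: C5 carries two methyl groups, C9 carries an ethyl group and one hydrogen, and a double bond joins the two. Its partner is `C[C:4](=[O:3])[O:7][OH:6]`: C4 carries a methyl group and a doubly bonded O3, O7 links C4 to O6, and O6 bears H6. We write the whole step as `CC[CH:9]=[C:5](C)C.C[C:4](=[O:3])[O:7][OH:6]>>CC[C@@H:9]1[C:5](C)(C)[O:6]1.C[C:4]([OH:3])=[O:7]`.

The step drawn here, read from left to right, is an epoxidation of an alkene by a peracid (the Prilezhaev reaction).

What has to change on the board? C9-O6 and C5-O6 form, and O6 ends up in a ring with C5 and C9. O6-O7 breaks, O6-H6 breaks, and H6-O3 forms. C9-C5 drops to a single bond, C4-O3 drops to a single bond, and O7-C4 rises to a double bond.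

From the structures one would expect the ethyl group and the two methyl groups to push electron density into the double bond. The forecaster reasoned that this density should ease electrophilic attack by O6 and bring the barrier down. The forecaster argued that gaining two carbon-oxygen bonds and a strong carbonyl bond for a weak oxygen-oxygen bond and a carbon-carbon pi bond should make the step exothermic, but was mistaken to count the carbonyl bond as a gain, since it only replaces the one that the peracid loses.

Now we need a convention for the count: what follows is electronic energy at ωB97M-V/def2-TZVP on geometries from B3LYP-D3(BJ)/def2-SVP in the gas phase, with each barrier counted from the separated molecules, wherever nothing else is named. How high is the saddle point? The calculation finds an 18.1 kcal/mol barrier at ωB97M-V/def2-TZVP//B3LYP-D3(BJ)/def2-SVP in the gas phase, in electronic energy, above the separated molecules. The blind forecast of 14.0 kcal/mol for the barrier in electronic energy above the separated molecules at ωB97M-V/def2-TZVP//B3LYP-D3(BJ)/def2-SVP in the gas phase proved 4.1 kcal/mol too low.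

Let us walk through the kinds of energy, starting from that bare electronic value. Zero-point energy is the vibrational energy that a molecule keeps even at absolute zero. Including it, we write a 17.8 kcal/mol barrier at ωB97M-V/def2-TZVP//B3LYP-D3(BJ)/def2-SVP in the gas phase, in electronic energy with zero-point energy, above the separated molecules. Next on the board comes a 17.9 kcal/mol barrier at ωB97M-V/def2-TZVP//B3LYP-D3(BJ)/def2-SVP in the gas phase, in enthalpy, above the separated molecules.

Free energy is the next column. At B3LYP-D3(BJ)/def2-SVP in the gas phase, free energy (harmonic, 1 atm) in place of electronic energy raises the barrier, counted from the separated molecules, by 10.5 kcal/mol. Beside that shift we write a 28.6 kcal/mol barrier at ωB97M-V/def2-TZVP//B3LYP-D3(BJ)/def2-SVP in the gas phase, in free energy (harmonic, 1 atm), above the separated molecules. Treating the low modes after Grimme, we arrive at a 30.0 kcal/mol barrier at ωB97M-V/def2-TZVP//B3LYP-D3(BJ)/def2-SVP in the gas phase, in free energy (low modes after Grimme, 1 atm), above the separated molecules. The other standard state gives a 26.7 kcal/mol barrier at ωB97M-V/def2-TZVP//B3LYP-D3(BJ)/def2-SVP in the gas phase, in free energy (harmonic, 1 M), above the separated molecules and a 28.1 kcal/mol barrier at ωB97M-V/def2-TZVP//B3LYP-D3(BJ)/def2-SVP in the gas phase, in free energy (low modes after Grimme, 1 M), above the separated molecules.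

Up to here every count has started at the separated molecules. The two partners also form a complex at the reactant end of the path, and that minimum is a starting point of its own. Counting from it, the calculation has a 23.6 kcal/mol barrier at ωB97M-V/def2-TZVP//B3LYP-D3(BJ)/def2-SVP in the gas phase, in electronic energy, above the complex of the two partners. The same complex, with low modes after Grimme, yields a 22.9 kcal/mol barrier at ωB97M-V/def2-TZVP//B3LYP-D3(BJ)/def2-SVP in the gas phase, in free energy (low modes after Grimme, 1 atm), above the complex of the two partners.

Where does the step lead? The path has a reaction energy of -60.6 kcal/mol at ωB97M-V/def2-TZVP//B3LYP-D3(BJ)/def2-SVP in the gas phase, in electronic energy, between the minima at the two ends of the path. We also write a reaction energy of -60.1 kcal/mol at B3LYP-D3(BJ)/def2-SVP in the gas phase, in electronic energy, between the minima at the two ends of the path. The board then takes a reaction energy of -54.3 kcal/mol at ωB97M-V/def2-TZVP//B3LYP-D3(BJ)/def2-SVP in the gas phase, in electronic energy, between the separate, relaxed molecules of the two sides. The blind forecast of -52.0 kcal/mol for the reaction energy in electronic energy between the separate, relaxed molecules of the two sides at ωB97M-V/def2-TZVP//B3LYP-D3(BJ)/def2-SVP in the gas phase proved 2.3 kcal/mol too high.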